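In `N#CC[CH2:7][C:8](=O)[CH:6]=[N+:4]=[N-:3]>>N#CC[CH2:7][CH:6]=[C:8]=O.[N:4]#[N:3]`, the bond C7-C6 has to be made, and the bonds C7-C8 and C6-N4 have to be broken.

The step drawn here, read from left to right, is a Wolff rearrangement.

The reactant `N#CC[CH2:7][C:8](=O)[CH:6]=[N+:4]=[N-:3]` is a single open-chain molecule, a diazo ketone. C8 is its carbonyl carbon, and C7, the methylene carbon of a chain that ends in the cyano group, is bonded to C8. C6, also bonded to C8, carries the diazo group through N4; N3 is the terminal nitrogen. As drawn, N4 bears a formal positive charge and N3 a formal negative charge.

The product side holds two molecules. One is the ketene `N#CC[CH2:7][CH:6]=[C:8]=O`, in which C7 is bonded to C6 and no longer to C8. C8-C6 rises to a double bond, and C8 is now the central carbon of the ketene unit. The other is dinitrogen, `[N:4]#[N:3]`, built from N4 and N3, with the bond between these two atoms drawn double in the reactant and triple here. Neither product carries a formal charge.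

Everything here is at B3LYP-D3(BJ)/def2-SVP in the gas phase, the geometries and harmonic frequencies too; the class is one in which one molecule becomes two; the two reaction energies told here are taken between the separate, relaxed molecules of the two sides, as the product side's energy less the reactant side's; free energies are for ideal gases at 298.15 K, each species at 1 atm. For this step the calculation gives a reaction energy of -21.4 kcal/mol in electronic energy and of -33.3 kcal/mol in free energy: its correction is -11.9 kcal/mol. The entropy term alone comes to -10.2 kcal/mol: two molecules move and turn freely where one did, and what was vibration is now free motion; the rest of the correction, -1.7 kcal/mol, is zero-point energy and thermal enthalpy. Class aside, over 8,144 computed steps in which one molecule becomes two, none larger than 24 non-hydrogen atoms, the median of the corrections is -15.1 kcal/mol and four in five fall between -17.1 kcal/mol and -13.3 kcal/mol; where no class is known, take 15.1 kcal/mol off the electronic reaction energy and keep a margin of 2.0 kcal/mol. That margin comes from the steps counted, most of which lose a small molecule, and does not hold for every class: many steps that split a molecule take off about 18 kcal/mol. In this class by itself 110 steps are counted: a median correction of -12.7 kcal/mol, with four in five from -13.3 kcal/mol to -12.1 kcal/mol; the step told here stands over that range. Knowing the class sharpens the estimate: take 12.7 kcal/mol off the electronic reaction energy of a further step to reach the one in free energy, margin 0.6 kcal/mol (how far that range reaches from its median); the two margins come from how far the corrections scatter; the error of the level itself is in neither. Here the rule by the count of molecules yields -36.5 kcal/mol and the calculation -33.3 kcal/mol: a gap of 3.2 kcal/mol, outside that rule's margin of 2.0 kcal/mol. The class's rule, worked likewise: -21.4 kcal/mol less 12.7 kcal/mol gives -34.1 kcal/mol, 0.8 kcal/mol from the computed -33.3 kcal/mol, outside the class's margin of 0.6 kcal/mol; of the two the class's rule lands nearer. On the same geometries the more reliable ωB97M-V/def2-TZVP gives this step an electronic reaction energy of -32.3 kcal/mol.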